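`CC(C)[C:9]#[N+:3][O-:8].C[C:5]#[CH:6]`

A student asks: if I swap the group on C9 in this ring closure, from isopropyl to one substituted phenyl group after another, what happens to the barrier?

Let us begin with one pointed question: which quantity, if any, changes from member to member along with the barrier?

Look at the isopropyl member as drawn: `CC(C)[C:9]#[N+:3][O-:8].C[C:5]#[CH:6]>>CC(C)[c:9]1[n:3][o:8][cH:6][c:5]1C`. On the left stands a chain of three atoms, with C9 triply bonded to N3 and N3 bonded to O8, and the formal charges sit on N3, positive, and on O8, negative. The partner, `[CH:6]#[C:5]C`, has a triple bond C5-C6, where C5 bears a methyl group and C6 bears a hydrogen. Two bonds form, C9-C5 and O8-C6. The reacting atoms C9, N3, O8, C6 and C5 form a ring of five atoms at the transition state. The product `C[c:5]1[cH:6][o:8][n:3][c:9]1C(C)C` keeps that ring, with the methyl group on C5 and the isopropyl group on C9.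

All five members share this partner and this pair of new bonds. What differs is the group on C9, and that group sits directly on a reacting atom. The other four starting molecules are `O=[N+]([O-])c1cccc([C:9]#[N+:3][O-:8])c1`, `N#Cc1cccc([C:9]#[N+:3][O-:8])c1`, `COc1cccc([C:9]#[N+:3][O-:8])c1` and `[O-:8][N+:3]#[C:9]c1ccc(F)cc1`, which are the 3-nitrophenyl, 3-cyanophenyl, 3-methoxyphenyl and 4-fluorophenyl members. In these four, C9 is bonded to a carbon of a benzene ring. In the isopropyl member, C9 is bonded to a saturated carbon that bears two methyl groups. The nitro, cyano and methoxy groups stand two ring bonds away from the carbon that holds C9, and the fluorine stands across the ring from that carbon. The drawings therefore give three sets: the isopropyl member alone, the three members with a group at that nearer ring place, and the 4-fluorophenyl member alone.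

How high is the barrier for each of them? For the energies that come next, unless the sentence names something else, read every energy as electronic energy at ωB97M-V/def2-TZVP on geometries from B3LYP-D3(BJ)/def2-SVP in the gas phase and every barrier as measured from the separated molecules. In rising order of the barrier in electronic energy above the separated molecules at ωB97M-V/def2-TZVP//B3LYP-D3(BJ)/def2-SVP in the gas phase: the 4-fluorophenyl member, 16.6 kcal/mol, and the 3-cyanophenyl member, 16.7 kcal/mol, and the 3-nitrophenyl member, 16.7 kcal/mol, and the 3-methoxyphenyl member, 16.8 kcal/mol, and the isopropyl member, 17.1 kcal/mol, about the same. The calculation finds a range of 0.5 kcal/mol between the lowest and the highest value of the barrier in electronic energy above the separated molecules at ωB97M-V/def2-TZVP//B3LYP-D3(BJ)/def2-SVP in the gas phase in the series.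

Now the reaction energy, taken for the same five members. In rising order of the reaction energy in electronic energy between the separate, relaxed molecules of the two sides at ωB97M-V/def2-TZVP//B3LYP-D3(BJ)/def2-SVP in the gas phase: the 3-nitrophenyl member, -83.2 kcal/mol, and the 3-cyanophenyl member, -83.0 kcal/mol, about the same; the 4-fluorophenyl member, -81.4 kcal/mol, and the 3-methoxyphenyl member, -81.3 kcal/mol, and the isopropyl member, -81.2 kcal/mol, about the same.

The next quantity is a length: how long are the two forming bonds at the transition state, member by member? The optimised structures have 2.25 Å for C9-C5 and 2.29 Å for O8-C6 at the transition state of the isopropyl member, and 2.24 Å for C9-C5 and 2.26 Å for O8-C6 at the transition state of the 4-fluorophenyl member. Next stand 2.23 Å for C9-C5 and 2.26 Å for O8-C6 at the transition state of the 3-methoxyphenyl member, and 2.25 Å for C9-C5 and 2.27 Å for O8-C6 at the transition state of the 3-cyanophenyl member. The remaining member has 2.27 Å for C9-C5 and 2.27 Å for O8-C6 at the transition state of the 3-nitrophenyl member.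

Distances are one measure, and bonding is another, so how far has each new bond come? Here, bond orders are Wiberg bond orders in the IAO basis, at B3LYP-D3(BJ)/def2-SVP. C9-C5 has made 22% of its change in bond order at the transition state of the isopropyl member, and O8-C6 has made 18% of its change in bond order. C9-C5 has made 22% of its change in bond order at the transition state of the 4-fluorophenyl member, and O8-C6 has made 20% of its change in bond order. C9-C5 has made 22% of its change in bond order at the transition state of the 3-methoxyphenyl member, and O8-C6 has made 20% of its change in bond order. C9-C5 has made 22% of its change in bond order at the transition state of the 3-cyanophenyl member, and O8-C6 has made 19% of its change in bond order. C9-C5 has made 22% of its change in bond order at the transition state of the 3-nitrophenyl member, and O8-C6 has made 19% of its change in bond order.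

Does one of the two new bonds run ahead of the other in any member? At the transition state of the isopropyl member, C9-C5 and O8-C6 are about equally far along, and at the transition state of the 4-fluorophenyl member, C9-C5 and O8-C6 are about equally far along. In the three remaining structures the answer reads alike: C9-C5 and O8-C6 are about equally far along at the transition state of the 3-methoxyphenyl member, C9-C5 and O8-C6 are about equally far along at the transition state of the 3-cyanophenyl member, and C9-C5 and O8-C6 are about equally far along at the transition state of the 3-nitrophenyl member.

One question remains: where on the path does the saddle point stand? The transition state is early in all five members.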